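`C/[N:3]=[C:9](\C)[O:4][c:1]1ccc(C(=O)C(F)(F)F)cc1>>C[N:3]([C:9](C)=[O:4])[c:1]1ccc(C(=O)C(F)(F)F)cc1`

`C/[N:3]=[C:9](\C)[O:4][c:1]1ccccc1>>C[N:3]([C:9](C)=[O:4])[c:1]1ccccc1`

As drawn, from left to right, either reaction is a Chapman rearrangement.

Both the trifluoroacetyl member and the hydrogen member start from the same core, an aryl imidate: a benzene ring is held through O4 on C9. C9 also carries a methyl group and is drawn double-bonded to N3, and N3 carries a methyl group of its own. C1 is the ring carbon that bears O4. In both members, C1-N3 forms and C1-O4 breaks in the same step, which hands the ring from oxygen to nitrogen. O4-C9 rises to a double bond, and C9-N3 drops to a single bond. O4 and N3 stay joined to C9 from start to finish.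

The one change lies on the ring. In the trifluoroacetyl member, the ring carbon straight across from C1 bears a trifluoroacetyl group: a ketone carbonyl with a trifluoromethyl group on it. In the hydrogen member, that same ring carbon bears a hydrogen. This position is further off from the reacting atoms: it stands three ring bonds from C1, and neither it nor its neighbours make or break a bond.

Each product is a tertiary amide. N3 carries its methyl group, the ring and an acetyl group built from C9, O4 and the methyl group on C9. The ketone of the trifluoroacetyl member is still on the ring in its product.

Every barrier below is an electronic energy at B3LYP-D3(BJ)/def2-SVP; the two barriers have the same kind of zero: the reactant at its lowest located minimum; no lower barrier is named where the two lie within 1.0 kcal/mol; the energies in both media rest on the geometries optimised in the gas phase.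

In the gas phase one finds a barrier of 34.4 kcal/mol for the trifluoroacetyl member and of 40.8 kcal/mol for the hydrogen member, a gap of 6.4 kcal/mol with the trifluoroacetyl member as the lower.

The barriers in a conductor-like polarizable continuum model of toluene are 31.3 kcal/mol for the trifluoroacetyl member and 39.5 kcal/mol for the hydrogen member; between the two lies a gap of 8.2 kcal/mol, the trifluoroacetyl member being the lower.

The change from the gas phase to the conductor-like model of toluene moves the trifluoroacetyl member's barrier by -3.1 kcal/mol and the hydrogen member's by -1.3 kcal/mol; the hydrogen member's barrier less the trifluoroacetyl member's makes a gap of +6.4 kcal/mol before the change and of +8.2 kcal/mol after, a move of 1.8 kcal/mol.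

Across 178 counted pairs of 132 reactions in this class, by size, the median move is 1.1 kcal/mol for a barrier and 0.4 kcal/mol for a gap, and eight gaps of ten move by 0.8 kcal/mol or less; where the gap is called in the gas phase, in 99 pairs, the order holds in the conductor-like model of toluene in 85, turns in none and is too close to call in 14; this pair is one of those counted.

Turning to a further pair of the class, the gap in the gas phase stands for the gap in the conductor-like model of toluene, give or take 0.8 kcal/mol in eight cases of ten; a single barrier is another matter: its median move, 1.1 kcal/mol, is at least twice the gap's, 0.4 kcal/mol; these numbers leave aside how near the continuum model comes to the truth.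

Here the gap moves by 1.8 kcal/mol, which is beyond the allowance of 0.8 kcal/mol; the pair's order holds: the trifluoroacetyl member has the lower barrier in the gas phase and in the conductor-like model of toluene.

How often such an estimate holds was counted on some computed cases of the class; for further cases it may hold less often.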